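Look at what sits on the atoms that will react. In `C[CH:3]1C[CH:1]1[C:4](O)=[CH2:8]` you have a three-membered ring. C3 in that ring carries a methyl group, and its ring neighbour C1 carries C4. C4 bears a hydroxyl group and a double bond out to the methylene end C8. The other partner is plain dihydrogen, `[H][H]`, with its two atoms named Ha and Hb. Here is the whole change as drawn: `C[CH:3]1C[CH:1]1[C:4](O)=[CH2:8].[H][H]>>C[CH2:3]C/[CH:1]=[C:4](\O)[CH3:8]`.

What has to happen? Two bonds form, C3-Hb and C8-Ha. Two bonds break, Hb-Ha and the ring bond C3-C1. C8-C4 drops to a single bond and C4-C1 rises to a double bond. Count the reacting atoms and you get a ring of six at the transition state, made of Ha, Hb, C3, C1, C4 and C8.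

What would you say before any calculation? The forecaster reasoned that the strong, nonpolar bond Hb-Ha would be costly to cleave with little electronic help. The forecaster concluded that the whole step would be costly. The forecaster argued that the hydroxyl group would make C8 electron-rich, so C8 should start on Ha early. The forecaster expected C8-Ha to change ahead of Hb-Ha, with the electrons then pushed through C4 and C1 toward C3. The forecaster judged that the two new carbon-hydrogen bonds would put the transition state roughly midway. The forecaster pictured one motion through one saddle, with no hidden intermediate.

Now to the path. What follows is electronic energy at B3LYP-D3(BJ)/def2-SVP in the gas phase wherever nothing else is named, with each barrier counted from the complex of the two partners. The bond orders are of Wiberg's kind, in the IAO basis. Put your eye on Hb-Ha and on the ring bond C3-C1. 1% into the stretch of the path in which the bonds change, the electronic energy at B3LYP-D3(BJ)/def2-SVP in the gas phase stands at 22.5 kcal/mol above the complex of the two partners; C3-Hb is 2.25 Å long (bond order 0.02), C8-Ha is 2.28 Å long (0.02), Hb-Ha is 0.76 Å long (0.96), C3-C1 is 1.77 Å long (0.81).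

Where does the transition state lie? The transition state lies at 69% of the stretch of the path in which the bonds change. The climb to it comes out as a barrier of 52.7 kcal/mol in electronic energy above the complex of the two partners at B3LYP-D3(BJ)/def2-SVP in the gas phase. Beside that stands a barrier of 61.5 kcal/mol in electronic energy above the complex of the two partners at ωB97M-V/def2-TZVP//B3LYP-D3(BJ)/def2-SVP in the gas phase. The blind forecast of 55.0 kcal/mol for the barrier in electronic energy above the complex of the two partners at B3LYP-D3(BJ)/def2-SVP in the gas phase was 2.3 kcal/mol too high.

How far have the bonds come by then? The blind forecast that the transition state would be central holds: judged by how far the bond changes have come, the transition state is central.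

Do the bonds change together or one after the other? The forecast that C8-Ha would change before Hb-Ha along the path does not hold: along the path Hb-Ha and C8-Ha change together. And the two new bonds on carbon, C3-Hb and C8-Ha? Along the path C3-Hb and C8-Ha change together. What about Hb-Ha beside C3-Hb? Along the path Hb-Ha and C3-Hb change together. And the ring bond C3-C1 at the transition state? At the transition state, C8-Ha is less advanced than C3-C1. The blind forecast that the path would run in one stage holds: the path has a single stage.

Look once more at C3-Hb and C8-Ha, and at the ring bond C3-C1. 96% into the stretch of the path in which the bonds change, the electronic energy at B3LYP-D3(BJ)/def2-SVP in the gas phase stands at 17.2 kcal/mol above the complex of the two partners; C3-Hb is 1.22 Å long (bond order 0.88), C8-Ha is 1.27 Å long (0.86), Hb-Ha is 1.53 Å long (0.06), C3-C1 is 2.13 Å long (0.06). The point at 96% of that stretch is not the path's end: its energy stands 58.0 kcal/mol above the minimum at the product end of the path. The calculation gives a reaction energy in electronic energy between the minima at the two ends of the path at B3LYP-D3(BJ)/def2-SVP in the gas phase that comes to -40.8 kcal/mol.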